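`C[BH-:7](C)[O+:4]=[CH:3]Cc1cccc(C(F)(F)F)c1`

Two methyl groups and the hydrogen H7 sit on the boron atom B7, and one hydrogen and a methylene group sit on the carbon C3, in the reaction `C[BH-:7](C)[O+:4]=[CH:3]Cc1cccc(C(F)(F)F)c1>>C[B:7](C)[O:4][CH2:3]Cc1cccc(C(F)(F)F)c1`. The step drawn here, read from left to right, is a hydride shift from boron to carbon in the Lewis adduct of a borane and a carbonyl compound. The methylene group on C3 carries a benzene ring, and a trifluoromethyl group stands on that ring meta to the methylene carbon. In the reactant, the fourth bond of B7 runs to O4, and O4 is joined to C3 by a double bond. B7 bears a formal negative charge and O4 a formal positive charge; the adduct has no net charge. C3 is the carbonyl carbon of the aldehyde part, bonded to three atoms. In the step, H7 passes from B7 to C3. The B7-H7 bond breaks, the H7-C3 bond forms, and C3-O4 drops to a single bond. In the product, B7 has three bonds, to its two methyl carbons and to O4. O4 has two bonds, to B7 and to C3, and neither B7 nor O4 bears a formal charge. C3 has four single bonds, to the former H7, to its original hydrogen, to O4 and to the neighbouring methylene carbon, and with two hydrogens it is itself a methylene carbon. A barrier is counted from the reactant at its lowest located minimum; all barriers rest on electronic energies from B3LYP-D3(BJ)/def2-SVP; the geometries are those optimised in the gas phase, and a solvent model enters by single-point energies on them. This step's barrier stands at 13.8 kcal/mol in a conductor-like polarizable continuum model of acetonitrile and at 14.5 kcal/mol in the SMD (solvation model based on density) continuum model of acetonitrile: the change of model shifts the barrier by +0.7 kcal/mol. Across the 257 steps counted in this class, the median of the shifts is +0.6 kcal/mol, and +0.3 kcal/mol to +0.8 kcal/mol is the span of eight in ten; this step belongs to those counted and lies within that span. Turning to a further step of this class, the barrier in the SMD model of acetonitrile is estimated as the one in the conductor-like model of acetonitrile plus 0.6 kcal/mol, plus or minus 0.3 kcal/mol, the span's greatest distance from the median; the margin tells how well the one model's barrier can stand in for the other's, nothing on either model's accuracy. Worked through for this step, 13.8 kcal/mol plus 0.6 kcal/mol equals 14.4 kcal/mol; in the SMD model of acetonitrile the calculation finds 14.5 kcal/mol, and that leaves 0.1 kcal/mol, inside the margin; the barrier in the conductor-like model of acetonitrile, left as it is, lies 0.7 kcal/mol from the value computed in the SMD model of acetonitrile.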